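`C[C:9](=[O:6])[O:2][CH2:7][CH2:3]C#N`

The ring of atoms in which the bonds change holds six atoms, H3, C3, C7, O2, C9 and O6, in the reaction as drawn: `C[C:9](=[O:6])[O:2][CH2:7][CH2:3]C#N>>C[C:9]([OH:6])=[O:2].N#C[CH:3]=[CH2:7]`. The step drawn here, read from left to right, is an ester pyrolysis (syn elimination of an acid from a carboxylic or carbonic ester). The reactant `C[C:9](=[O:6])[O:2][CH2:7][CH2:3]C#N` is an acetate ester whose oxygen O2 bears a two-carbon chain, C7 and then C3. On the product side stand two molecules, acetic acid `C[C:9](=[O:2])[OH:6]` and acrylonitrile `[CH2:7]=[CH:3]C#N`. New on the product side is the H3-O6 bond, to the atom that is the carbonyl oxygen of the ester. Gone are the H3-C3 bond and the C7-O2 bond. As drawn, C3-C7 rises to a double bond, O2-C9 rises to a double bond, and C9-O6 drops to a single bond. In the acid, O2 is the carbonyl oxygen and O6 the hydroxyl oxygen. The cyano group stands on C3, and a methyl group stands on C9. Throughout this class one molecule becomes two; energies, geometries and harmonic frequencies alike come from B3LYP-D3(BJ)/def2-SVP, gas phase; for both reaction energies the reactant side's energy is taken off the product side's: a difference between the separate, relaxed molecules of the two sides. The correction of this step is -3.2 kcal/mol: its reaction energy is 19.3 kcal/mol in electronic energy and 16.1 kcal/mol with zero-point energy. The correction is a change in zero-point energy, the energy that every vibration keeps even at absolute zero: where one molecule splits, some of its vibrations turn into translation and rotation of the two parts, which takes from the product side's zero-point energy. Leaving the class aside and counting all 8,144 computed steps in which one molecule becomes two, none larger than 24 non-hydrogen atoms, the median of the corrections is -3.8 kcal/mol and four in five fall between -5.0 kcal/mol and -2.4 kcal/mol; a step of an unknown class can go by this: take 3.8 kcal/mol off its electronic reaction energy, give or take 1.4 kcal/mol. Narrowed to this class (226 counted steps) the median correction is -3.0 kcal/mol and four in five fall between -3.5 kcal/mol and -2.4 kcal/mol; this step lies inside that range. With the class known, take 3.0 kcal/mol off a further step's electronic reaction energy to get the one with zero-point energy, with a margin of 0.6 kcal/mol (how far that range reaches from its median); neither margin says how accurate a reaction energy is at this level: each measures the spread of the correction. The coarser rule, worked on this step, gives 15.5 kcal/mol where the calculation has 16.1 kcal/mol: 0.6 kcal/mol apart, inside the coarser rule's margin of 1.4 kcal/mol. By the class's rule the estimate is 19.3 kcal/mol less 3.0 kcal/mol, or 16.3 kcal/mol: a gap of 0.2 kcal/mol to the computed 16.1 kcal/mol, inside that rule's margin of 0.6 kcal/mol; here the class's rule comes nearer.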